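`[H]/N=[C:4](\C)[N+:7]([O-:8])=[CH2:1].C=[CH2:3]`

Start with the groups around the reacting atoms as drawn. C4 carries a methyl group and a doubly bonded nitrogen with its own hydrogen, and its third neighbour is N7. N7 bears a formal plus charge, holds O8 with a formal minus charge, and is joined to the methylene end C1. The partner is plain ethene, and on its carbon C3 sits H3.

Here is the reaction as drawn: `[H]/N=[C:4](\C)[N+:7]([O-:8])=[CH2:1].C=[CH2:3]>>[OH:8][N:7]=[CH2:1].[H]/N=[C:4](\C)[CH:3]=C`.

What has to happen? C4-N7 breaks and C3-H3 breaks. C4-C3 forms and O8-H3 forms. Count them: two bonds form and two break. Now read the right-hand side. O8 carries the former H3 and stays on N7, and the formal charges are gone. C4 keeps its methyl group and its doubly bonded nitrogen, and it now bears a vinyl group through C3.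

Two questions are open for you. How high is the saddle point of this exchange? And what number does each level of theory give for this one saddle point?

The saddle point and the minima on both sides were optimised at B3LYP-D3(BJ)/def2-SVP, and every other level you meet here is a single point on those structures. Energies are given in electronic energy at B3LYP-D3(BJ)/def2-SVP in the gas phase, unless something else is named, and a barrier is counted from the separated molecules.

How high is it, then? The calculation gives a barrier in electronic energy above the separated molecules at B3LYP-D3(BJ)/def2-SVP in the gas phase that comes to 48.0 kcal/mol. And what separates the two sides? Here you find a reaction energy in electronic energy between the separate, relaxed molecules of the two sides at B3LYP-D3(BJ)/def2-SVP in the gas phase that comes to -10.6 kcal/mol.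

Now take the other levels one at a time. What about B3LYP/def2-SVP? This single point yields a barrier in electronic energy above the separated molecules at B3LYP/def2-SVP//B3LYP-D3(BJ)/def2-SVP in the gas phase that comes to 53.4 kcal/mol. Going from B3LYP-D3(BJ)/def2-SVP to B3LYP/def2-SVP//B3LYP-D3(BJ)/def2-SVP, in electronic energy in the gas phase, raises the barrier, counted from the separated molecules, by 5.5 kcal/mol. For the two sides you get a reaction energy in electronic energy between the separate, relaxed molecules of the two sides at B3LYP/def2-SVP//B3LYP-D3(BJ)/def2-SVP in the gas phase that comes to -10.8 kcal/mol.

Next, both the functional and the basis set are different: what of M06-2X/def2-TZVP? You now have a barrier in electronic energy above the separated molecules at M06-2X/def2-TZVP//B3LYP-D3(BJ)/def2-SVP in the gas phase that comes to 50.9 kcal/mol. Going from B3LYP-D3(BJ)/def2-SVP to M06-2X/def2-TZVP//B3LYP-D3(BJ)/def2-SVP, in electronic energy in the gas phase, raises the barrier, counted from the separated molecules, by 2.9 kcal/mol. The two sides are separated by a reaction energy in electronic energy between the separate, relaxed molecules of the two sides at M06-2X/def2-TZVP//B3LYP-D3(BJ)/def2-SVP in the gas phase that comes to -14.5 kcal/mol.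

Last comes the final single point on those structures, and it delivers a barrier in electronic energy above the separated molecules at ωB97M-V/def2-TZVP//B3LYP-D3(BJ)/def2-SVP in the gas phase that comes to 51.8 kcal/mol. Going from B3LYP-D3(BJ)/def2-SVP to ωB97M-V/def2-TZVP//B3LYP-D3(BJ)/def2-SVP, in electronic energy in the gas phase, raises the barrier, counted from the separated molecules, by 3.8 kcal/mol. Between the two sides, you are left with a reaction energy in electronic energy between the separate, relaxed molecules of the two sides at ωB97M-V/def2-TZVP//B3LYP-D3(BJ)/def2-SVP in the gas phase that comes to -15.0 kcal/mol.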